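Start with the two rings as drawn. In `COC(=O)[C:3]1=[CH:7][CH:8]=[CH:5][CH2:1][S:6]1` a methoxycarbonyl group sits on C3, and in `CC(C)[C:3]1=[CH:7][CH:8]=[CH:5][CH2:1][S:6]1` an isopropyl group sits on the same atom. The two molecules differ in this group alone. Each has a six-membered ring of S6, C1, C5, C8, C7 and C3, with a methylene at C1 and double bonds at C7-C3 and C5-C8.

Which bonds change? The reaction as drawn for the methoxycarbonyl member is `COC(=O)[C:3]1=[CH:7][CH:8]=[CH:5][CH2:1][S:6]1>>COC(=O)[C:3](/[CH:7]=[CH:8]\[CH:5]=[CH2:1])=[S:6]`, and the isopropyl member is drawn alike. S6-C1 breaks. S6-C3 rises to a double bond, and C7-C3 drops to a single bond. C1-C5 and C8-C7 each rise to a double bond, and C5-C8 drops to a single bond. The ring has become an open chain with sulfur doubly bound to C3.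

Where does the varied group stand relative to all this? It stands on C3, directly bonded to S6, one of the two atoms of the breaking bond. C3 itself is no atom of that bond.

What should the group do to the barrier? The forecaster reasoned that its influence would come through its response to the change at C3. The forecaster expected the isopropyl group to be roughly neutral across the path because it would have no pi system to lose or gain. The ester should hold the reactant down through conjugation with the ring diene. That conjugation would be cut on opening as C3 turned into a thiocarbonyl carbon. The forecaster reasoned that the ester would stabilise the starting ring more than the opening structure, and that the barrier counted from the reactant would go up. The forecaster assumed no compensating polar effect at C3. The forecaster concluded that the isopropyl member would have the lower barrier. It judged how wide the gap would be.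

Unless something else is named, an energy here is an electronic energy at ωB97M-V/def2-TZVP on geometries from B3LYP-D3(BJ)/def2-SVP in the gas phase and a barrier is counted from the reactant at its lowest located minimum. The blind forecast that the isopropyl member would have the lower barrier holds: the barrier in electronic energy above the reactant at its lowest located minimum at ωB97M-V/def2-TZVP//B3LYP-D3(BJ)/def2-SVP in the gas phase for the isopropyl member, 33.8 kcal/mol, is lower than that for the methoxycarbonyl member, 35.8 kcal/mol. As for the margin, the blind forecast of 2.0 kcal/mol for the gap by which the isopropyl member would lie below the other, both barriers taken in electronic energy above the reactant at its lowest located minimum at ωB97M-V/def2-TZVP//B3LYP-D3(BJ)/def2-SVP in the gas phase, came out exactly right, which counts as a hit. From the methoxycarbonyl group to the isopropyl group on C3, the barrier in electronic energy above the reactant at its lowest located minimum at ωB97M-V/def2-TZVP//B3LYP-D3(BJ)/def2-SVP in the gas phase of the isopropyl member lies 2.0 kcal/mol below that of the methoxycarbonyl member.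

The bond to ask about at each transition state is S6-C1, the one bond drawn as broken. By bond order is meant the Wiberg bond order in the IAO basis, at B3LYP-D3(BJ)/def2-SVP. The share of its change in bond order that S6-C1 has made at the transition state of the methoxycarbonyl member, 77%, and that at the transition state of the isopropyl member, 74%, are about the same.

Where on the path do the two saddle points stand? The transition state is late in both members.

And where does the step end? The reaction energy in electronic energy between the reactant and the product, each at its lowest located minimum at ωB97M-V/def2-TZVP//B3LYP-D3(BJ)/def2-SVP in the gas phase for the methoxycarbonyl member, 25.3 kcal/mol, is higher than that for the isopropyl member, 20.9 kcal/mol.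

How far does the effect on the barrier hang on the method? The barrier in electronic energy above the reactant at its lowest located minimum at B3LYP-D3(BJ)/def2-SVP in the gas phase for the methoxycarbonyl member, 28.5 kcal/mol, is higher than that for the isopropyl member, 26.4 kcal/mol.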